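`C/[CH:5]=[N+:3](/C)[O-:4].N#C[C:6]#[C:9]C#N>>C[C@H:5]1[N:3](C)[O:4][C:9](C#N)=[C:6]1C#N`

`C/[N+:3]([O-:4])=[CH:5]/C1CC1.N#C[C:6]#[C:9]C#N>>C[N:3]1[O:4][C:9](C#N)=[C:6](C#N)[C@H:5]1C1CC1`

The pair shown is made of two reactions of a single class: each time, from left to right as drawn, a 1,3-dipolar cycloaddition of a nitrone to an alkyne.

Both reactions have the same alkyne on the left-hand side: C6 and C9 are joined by a triple bond, and each of them carries one cyano group. The partner of the alkyne, in both, is a nitrone in which C5 is double-bonded to N3 and O4 is singly bonded to N3; N3 carries a formal positive charge and O4 a formal negative one. The right-hand side of each reaction is one molecule, built on a five-membered ring of the atoms C5, N3, O4, C9 and C6, with no formal charges. The C5-C6 bond and the O4-C9 bond are new there. C5-N3 drops to a single bond, and C6-C9 drops to a double bond. The one group that is changed is the group on C5: a methyl group in the methyl member, and in the cyclopropyl member a cyclopropyl group, bound through one of its ring carbons. On each side it sits directly on C5, an atom whose bonds change: on the left-hand side at the carbon end of the double bond to N3, on the right-hand side on the ring carbon between N3 and C6.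

A reaction energy is, for both members, the difference between the separate, relaxed molecules of the two sides, left-hand side subtracted from right-hand side; the structures of reactants and products were optimised once, at B3LYP-D3(BJ)/def2-SVP, and both levels use them; which member has the lower, that is the more negative, reaction energy is said only for differences above 1.0 kcal/mol; gas phase and electronic energy are common to the four reaction energies. At B3LYP-D3(BJ)/def2-SVP the reaction energy of the methyl member is -47.4 kcal/mol and that of the cyclopropyl member -48.4 kcal/mol; with a difference of 1.0 kcal/mol no lower member is named. Taken at ωB97M-V/def2-TZVP, the reaction energy is -52.7 kcal/mol in the methyl member's case and -54.1 kcal/mol in the cyclopropyl member's: a difference of 1.4 kcal/mol, and the cyclopropyl member lies lower. On paper, the cyclopropyl member's reaction forwards and the methyl member's backwards add up to an exchange, whose energy is the cyclopropyl member's reaction energy less the methyl member's. From B3LYP-D3(BJ)/def2-SVP to ωB97M-V/def2-TZVP, -5.3 kcal/mol is the shift of the methyl member's reaction energy and -5.7 kcal/mol that of the cyclopropyl member's; the difference between the two changes by 0.4 kcal/mol, from -1.0 kcal/mol to -1.4 kcal/mol. From 297 reactions of this class 293 pairs were formed and counted: a reaction energy shifts by 0.9 kcal/mol in the median, a difference by 0.7 kcal/mol (sizes only); eight in ten differences change by 1.9 kcal/mol at most; of 188 pairs with a lower member at B3LYP-D3(BJ)/def2-SVP, that member is still the lower at ωB97M-V/def2-TZVP in 174, the other one in none, and the call is too close in 14; this pair is one of the pairs counted for the class. Looking ahead to the next pair of this class, carry the difference at B3LYP-D3(BJ)/def2-SVP over unchanged; eight times out of ten the difference at ωB97M-V/def2-TZVP lies within 1.9 kcal/mol of that; in 174 of the 188 ranked pairs the lower member stays the same; for a single reaction energy the median shift is 0.9 kcal/mol: above a difference's 0.7 kcal/mol, yet under twice that; the counts compare one setting with the other and give no verdict on either level. The rule, applied to this pair, misses by 0.4 kcal/mol, within the 1.9 kcal/mol allowed; and a ranking is possible at ωB97M-V/def2-TZVP (the cyclopropyl member lower) but not at B3LYP-D3(BJ)/def2-SVP.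

How often such an estimate holds was counted on some computed cases of the class; for further cases it may hold less often.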